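We start with what met the forecaster's eye, the structures on the board: `COC(=O)[C@@H]1C[C@@H:2]2[CH:4]=[C:5](C(=O)OC)[C@H:3]1[O:9][C:7]2=O>>COC(=O)[C@@H]1C[CH:2]=[CH:4][C:5](C(=O)OC)=[CH:3]1.O=[C:7]=[O:9]`. As drawn, from left to right, this step is a retro-Diels-Alder loss of carbon dioxide from the bicyclic adduct of a 2-pyrone and an alkene. The forecaster thought that the lactone bridge would leave as carbon dioxide and that the remaining carbocycle would become a cyclohexadiene.

Let us read the drawing with that in mind. C7 is the carbonyl carbon of the lactone bridge, bonded to C2 on one side and through O9 to C3 on the other. C2 carries C4, C3 carries C5, and C4 and C5 share a double bond. C5 also bears an ester group. The bonds that break are C2-C7 and C3-O9. C2-C4 and C5-C3 each rise to a double bond, C4-C5 drops to a single bond, and O9-C7 gains double-bond character as carbon dioxide leaves.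

How high should the climb be? The forecaster reasoned that the stability of carbon dioxide would help the step along. It expected the ester on C5 to end up conjugated with the new double bonds. That conjugation should develop at the transition state and should pull the barrier down from what a bicyclic lactone without substituents would need. The forecaster assumed that opening the bicyclic skeleton would help as well.

The two breaking bonds should stretch unevenly. The forecaster reasoned that the carbon-oxygen bond would be the weaker and more polarizable one. It argued that cleavage there would place partial positive charge on C3 next to the C4-C5 double bond. It concluded that C3-O9 should stand longer than C2-C7 at the saddle point, with both bonds stretched short of full separation.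

The forecaster expected the step to release energy and to need much bond stretching before the new pi system could form. It concluded that the transition state should be central.

Now to the calculation, whose saddle point has a single imaginary frequency of 542i cm-1. In the carbon-carbon bond to the carbonyl we have C2-C7 at 1.53 Å at the reactant end of the path and C2-C7 at 1.83 Å at the transition state. The forecast of 2.15 Å for C2-C7 came out 0.32 Å too long. Turning to the ring oxygen, the structures give C3-O9 at 1.44 Å at the reactant end of the path and C3-O9 at 2.13 Å at the transition state. The forecast of 2.25 Å for C3-O9 came out 0.12 Å too long, which counts as a hit.

Which bond carries the motion through the saddle point? C2-C7 makes up 69% of the stretching of the two breaking bonds in the imaginary mode, and C3-O9 makes up 31% of the stretching of the two breaking bonds in the imaginary mode.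

Let us fix our terms for bonding: the bond orders are of Wiberg's kind, in the IAO basis and the charges are IAO charges, at B3LYP-D3(BJ)/def2-SVP. The two breaking bonds show a C2-C7 bond order of 0.54 at the transition state and a C3-O9 bond order of 0.29. The carbon frame shows a C2-C4 bond order of 1.31, a C5-C3 bond order of 1.38 and a C4-C5 bond order of 1.37. The departing carbon dioxide unit shows an O9-C7 bond order of 1.52.

How far has each breaking bond come? C2-C7 has covered 42% of the way to its product bond order, and C3-O9 has covered 69% of the way to its product bond order. On average the two breaking bonds stand at 55% of their change in bond order. The blind forecast that the transition state would be central holds: this is a central transition state. As for the course of the path, the path runs in one stage, and along the path C3-O9 changes before C2-C7.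

We come to energies now, and our convention goes on the board: unless something else is named, an energy here is an electronic energy at M06-2X/def2-TZVP on geometries from B3LYP-D3(BJ)/def2-SVP in the gas phase, and a barrier is counted from the minimum at the reactant end of the path. Across the step the calculation has a reaction energy in electronic energy between the minima at the two ends of the path at M06-2X/def2-TZVP//B3LYP-D3(BJ)/def2-SVP in the gas phase that comes to -4.6 kcal/mol. We can also surround the molecule with a continuum: going from the gas phase to a conductor-like polarizable continuum model of acetonitrile at B3LYP-D3(BJ)/def2-SVP, in electronic energy, lowers the barrier, counted from the reactant at its lowest located minimum, by 1.2 kcal/mol. With a second continuum, going from the gas phase to a conductor-like polarizable continuum model of toluene at B3LYP-D3(BJ)/def2-SVP, in electronic energy, moves the barrier, counted from the reactant at its lowest located minimum, by 0.6 kcal/mol, which counts as about the same.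

That leaves the height of the climb. Keeping the structures of the saddle point and of the minima on both sides as B3LYP-D3(BJ)/def2-SVP gave them, the barrier in electronic energy above the minimum at the reactant end of the path in the gas phase is 34.3 kcal/mol at B3LYP-D3(BJ)/def2-SVP, 33.5 kcal/mol at B3LYP-D3(BJ)/6-31G(d), 30.9 kcal/mol at B3LYP-D3(BJ)/def2-TZVP, 40.4 kcal/mol at M06-2X/6-311+G(d,p) and 40.7 kcal/mol at M06-2X/def2-TZVP. The blind forecast of 31.0 kcal/mol for the barrier in electronic energy above the minimum at the reactant end of the path at M06-2X/def2-TZVP//B3LYP-D3(BJ)/def2-SVP in the gas phase came out 9.7 kcal/mol too low.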